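In `N#CC[C:6]#[N+:9][S-:8].CC[C:3](C1CC1)=[O:2]>>CC[C@@:3]1(C2CC2)[C:6](CC#N)=[N:9][S:8][O:2]1` the bonds to be made are C6-C3 and S8-O2, and nothing in the drawing comes apart outright. The step drawn here, read from left to right, is a 1,3-dipolar cycloaddition of a nitrile sulfide to a carbonyl group. This way round is one of two ways in which these two partners could add; calculation alone does not settle which way such partners take in an experiment.

What are the two molecules? One partner, `N#CC[C:6]#[N+:9][S-:8]`, is an open chain in which C6 is triple-bonded to N9; N9 carries a formal positive charge and S8, bonded to N9, a formal negative charge. C6 also bears a methylene carbon with a cyano group on it. The other partner, `CC[C:3](=[O:2])C1CC1`, is a ketone: C3 is double-bonded to O2 and carries an ethyl group and a cyclopropyl group.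

What does the product look like? In `CC[C@:3]1(C2CC2)[O:2][S:8][N:9]=[C:6]1CC#N` the atoms C3, C6, N9, S8 and O2 make up a ring of five atoms, and neither formal charge remains. C3-O2 drops to a single bond. C6-N9, triple in the nitrile sulfide, is a double bond in the ring. C3 now carries four different substituents, and the drawing gives it one configuration.

Every structure stays as optimised in the gas phase; a solvent model changes the energy alone; every barrier here is an electronic energy at B3LYP-D3(BJ)/def2-SVP; the zero of every barrier is the separated molecules. For this step the calculation gives a barrier of 15.1 kcal/mol in the gas phase and of 19.8 kcal/mol in a conductor-like polarizable continuum model of acetonitrile: a change of +4.7 kcal/mol. Among the steps counted for the class, 49 in all, the shift of the barrier has +3.8 kcal/mol as its median and +2.1 kcal/mol to +5.4 kcal/mol as the span of eight in ten; this step, itself not counted, lies within that span; like most steps that carry a note of their own, this step was left out of the count. Where a further step of this class comes in, the class's rule gives that step's barrier in the conductor-like model of acetonitrile as the one in the gas phase plus 3.8 kcal/mol; the margin that goes with the estimate is 1.7 kcal/mol, the farthest that the span runs from its median; that margin is on the change of medium alone. Worked through for this step, 15.1 kcal/mol plus 3.8 kcal/mol equals 18.9 kcal/mol; the barrier computed in the conductor-like model of acetonitrile is 19.8 kcal/mol; the two lie 0.9 kcal/mol apart, inside the margin; with nothing added the gap would be 4.7 kcal/mol.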